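`FC(F)(F)c1ccc[c:9]([CH-:5][O:7][CH2:3][CH:6]=[CH2:2])c1`

C5 bears the negative charge and one hydrogen. Its neighbours are O7, the ether oxygen, and C9, a ring carbon of an aryl group that also carries a trifluoromethyl group. Beyond O7 stands an allyl group: C3 is a methylene, C6 the inner alkene carbon and C2 the terminal methylene end. The whole step as drawn is `FC(F)(F)c1ccc[c:9]([CH-:5][O:7][CH2:3][CH:6]=[CH2:2])c1>>FC(F)(F)c1ccc[c:9]([C@@H:5]([CH2:2][CH:6]=[CH2:3])[O-:7])c1`.

The step drawn here, read from left to right, is a [2,3]-Wittig rearrangement.

Which bonds change? C2-C5 forms and C3-O7 breaks. C2-C6 drops to a single bond and C6-C3 rises to a double bond.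

What would one expect from these structures? The forecaster pictured a concerted shift through a compact five-membered transition state. Conjugation with the ring should stabilise the carbanion at C5. The trifluoromethyl group should add to that stabilisation. The forecaster reasoned that this comfort would make the reactant less eager to react. It judged the exchange of a carbon-oxygen bond for a carbon-carbon bond to be roughly thermoneutral. Moving the charge from carbon to oxygen should then dominate the reaction energy. The forecaster expected a barrier somewhat raised by the stabilised carbanion. It also expected a downhill reaction energy moderated by the same stabilisation.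

How high is the barrier? The level is ωB97M-V/def2-TZVP//B3LYP-D3(BJ)/def2-SVP in the gas phase, the energies are given in electronic energy and a barrier is counted from the reactant at its lowest located minimum, unless something else is named. The calculation gives a barrier of 12.5 kcal/mol at ωB97M-V/def2-TZVP//B3LYP-D3(BJ)/def2-SVP in the gas phase, in electronic energy, above the reactant at its lowest located minimum. The blind forecast of 14.0 kcal/mol for the barrier in electronic energy above the reactant at its lowest located minimum at ωB97M-V/def2-TZVP//B3LYP-D3(BJ)/def2-SVP in the gas phase proved 1.5 kcal/mol too high, which counts as a hit.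

What happens once the nuclei vibrate? Zero-point energy leaves a barrier of 11.4 kcal/mol at ωB97M-V/def2-TZVP//B3LYP-D3(BJ)/def2-SVP in the gas phase, in electronic energy with zero-point energy, above the reactant at its lowest located minimum. Enthalpy brings a barrier of 11.2 kcal/mol at ωB97M-V/def2-TZVP//B3LYP-D3(BJ)/def2-SVP in the gas phase, in enthalpy, above the reactant at its lowest located minimum. Going from electronic energy to enthalpy at B3LYP-D3(BJ)/def2-SVP in the gas phase lowers the barrier, counted from the reactant at its lowest located minimum, by 1.3 kcal/mol. The harmonic free energy shows a barrier of 12.5 kcal/mol at ωB97M-V/def2-TZVP//B3LYP-D3(BJ)/def2-SVP in the gas phase, in free energy (harmonic, 1 atm), above the reactant at its lowest located minimum. Going from electronic energy to free energy (harmonic, 1 atm) at B3LYP-D3(BJ)/def2-SVP in the gas phase moves the barrier, counted from the reactant at its lowest located minimum, by 0.0 kcal/mol: the two values count as about the same.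

The treatment of low modes after Grimme gives each vibration an entropy between that of a harmonic oscillator and that of a free rotor, closer to the rotor the softer the vibration, while zero-point energy and enthalpy stay harmonic. With that treatment the saddle point stands at a barrier of 12.1 kcal/mol at ωB97M-V/def2-TZVP//B3LYP-D3(BJ)/def2-SVP in the gas phase, in free energy (low modes after Grimme, 1 atm), above the reactant at its lowest located minimum. Going from electronic energy to free energy (low modes after Grimme, 1 atm) at B3LYP-D3(BJ)/def2-SVP in the gas phase moves the barrier, counted from the reactant at its lowest located minimum, by 0.4 kcal/mol: the two values count as about the same.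

What of the standard state? The harmonic treatment has a barrier of 12.5 kcal/mol at ωB97M-V/def2-TZVP//B3LYP-D3(BJ)/def2-SVP in the gas phase, in free energy (harmonic, 1 M), above the reactant at its lowest located minimum. The low-mode treatment has a barrier of 12.1 kcal/mol at ωB97M-V/def2-TZVP//B3LYP-D3(BJ)/def2-SVP in the gas phase, in free energy (low modes after Grimme, 1 M), above the reactant at its lowest located minimum.

What do other levels make of the same geometries? The barrier in electronic energy above the reactant at its lowest located minimum in the gas phase, always with the saddle point and the minima on both sides as optimised at B3LYP-D3(BJ)/def2-SVP, comes to 6.4 kcal/mol at B3LYP-D3(BJ)/def2-SVP, 5.5 kcal/mol at B3LYP-D3(BJ)/def2-TZVP, 12.2 kcal/mol at M06-2X/def2-TZVP and 12.5 kcal/mol at ωB97M-V/def2-TZVP. From B3LYP-D3(BJ)/def2-SVP to B3LYP-D3(BJ)/def2-TZVP//B3LYP-D3(BJ)/def2-SVP the barrier, counted from the reactant at its lowest located minimum, moves by 0.9 kcal/mol: the two values count as about the same; both barriers are in electronic energy in the gas phase. From B3LYP-D3(BJ)/def2-SVP to M06-2X/def2-TZVP//B3LYP-D3(BJ)/def2-SVP the barrier, counted from the reactant at its lowest located minimum, rises by 5.8 kcal/mol; both barriers are in electronic energy in the gas phase.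

Where does the step lead? The drawn product carries its negative charge on O7. The step shows a -22.5 kcal/mol reaction energy at ωB97M-V/def2-TZVP//B3LYP-D3(BJ)/def2-SVP in the gas phase, in electronic energy, between the minima at the two ends of the path. It also shows a -18.4 kcal/mol reaction energy at B3LYP-D3(BJ)/def2-SVP in the gas phase, in electronic energy, between the minima at the two ends of the path. The calculation adds a -22.5 kcal/mol reaction energy at ωB97M-V/def2-TZVP//B3LYP-D3(BJ)/def2-SVP in the gas phase, in electronic energy, between the reactant and the product, each at its lowest located minimum. The blind forecast of -26.0 kcal/mol for the reaction energy in electronic energy between the reactant and the product, each at its lowest located minimum at ωB97M-V/def2-TZVP//B3LYP-D3(BJ)/def2-SVP in the gas phase proved 3.5 kcal/mol too low.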